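On seeing `C=[C:4]=[C:1](O)[C:8](C)(N)[CH:9]=O` beside `C=[C:4]([CH:9]=O)/[C:1](O)=[C:8](/C)N`, the forecaster thought of a formyl migration along a frame of three carbons. The drawn structures give the bookkeeping. In the reactant the formyl carbon C9 is bonded to C8, a carbon that also bears a methyl group, an amino group and C1. C1 carries the hydroxyl group and is doubly bonded to C4, the central carbon of the allene. In the product C9 is bonded to C4. Between the two pictures C8-C9 breaks and C4-C9 forms, C1-C4 drops to a single bond, and C1-C8 rises to a double bond. The reacting atoms C1, C4, C8 and C9 form a ring of four atoms at the saddle point.

The forecaster reasoned that the substituents would help the shift. It thought that C8 would take on positive character as its bond to the formyl carbon stretched, and that the nitrogen lone pair would spread that charge. The hydroxyl group was expected to feed electron density toward C4. The formyl group was thought to take up charge through its carbonyl. The forecaster concluded that such a push-pull character should put the barrier below that of a plain alkyl shift. The forecaster judged the product to be the side of greater stability, with the cumulated double bonds gone and a new conjugated system in their place. That release of energy was expected to pull the transition state toward the reactant side, while the stretching of a strong bond to a quaternary carbon was expected to hold it back. The forecaster concluded that the transition state would be central. Both partial bonds were expected to be stretched well beyond a normal single bond, and the breaking bond was expected to be the shorter of the two. The forecaster weighed an unfavourable four-membered geometry against the expected help from the substituents when it guessed the barrier.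

The geometry comes first. At the saddle point the calculation gives C8-C9 at 1.76 Å and C4-C9 at 1.77 Å at the transition state. For what follows, by bond order is meant the Wiberg bond order in the IAO basis, by charge the IAO charge, at B3LYP-D3(BJ)/def2-SVP on the data set's geometries. The calculation gives C8-C9 with a bond order of 0.66 at the transition state and C4-C9 with a bond order of 0.62. The two bonds of the carbon frame appear as C1-C4 with a bond order of 1.23 and C1-C8 with a bond order of 1.08. On how far each exchanged bond has come: C8-C9 has made 30% of its change in bond order, and C4-C9 has made 60% of its change in bond order. The calculation also finds that on average the two forming and breaking bonds stand at 45% of their change in bond order. The charges on the migrating carbon and its origin come out as a charge of 0.18 e on C9 and a charge of 0.05 e on C8.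

The remaining question is how high the saddle point stands. On the convention of the energies: barriers are counted from the reactant as the data set optimised it on its own; unless something else is named they are given in electronic energy, in the gas phase, at B3LYP-D3/TZVP. The saddle point and the energies, at B3LYP-D3/TZVP, come from the RGD1 data set, which assigned the saddle point to this reaction with a trained classifier and reports no path followed from it at a DFT level; ours, on the data set's geometries, are the bond orders and charges, at B3LYP-D3(BJ)/def2-SVP. The data set lists this step in the opposite direction: the side told here as the reactant is the one that it lists as the product, and the barrier told here is counted from the data set's own energies of the saddle point and of that side. For the formyl shift the calculation gives a 46.0 kcal/mol barrier in electronic energy at B3LYP-D3/TZVP in the gas phase (above the reactant as the data set optimised it on its own). The two sides are related by a reaction energy in electronic energy at B3LYP-D3/TZVP in the gas phase (between the molecules of the two sides, each as the data set optimised it on its own) that comes to -23.0 kcal/mol. For the way back the calculation gives a 69.0 kcal/mol reverse barrier in electronic energy at B3LYP-D3/TZVP in the gas phase (above the product as the data set optimised it on its own).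

The verdicts can now be taken item by item. On the character of the saddle point: the blind forecast that the transition state would be central holds: the saddle point is central. On the breaking bond: the blind forecast of 2.05 Å for C8-C9 at the transition state came out 0.29 Å too long. On the forming bond: the forecast of 2.15 Å for C4-C9 came out 0.38 Å too long. On the height of the barrier: the blind forecast of 28.0 kcal/mol for the barrier in electronic energy at B3LYP-D3/TZVP in the gas phase (above the reactant as the data set optimised it on its own) came out 18.0 kcal/mol too low.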